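`[CH:2]#[N+:5][CH2-:9].COC[C:1]#[CH:8]>>COC[C:1]1=[CH:8][CH:2]=[N:5][CH2:9]1`

`[CH:2]#[N+:5][CH2-:9].C[Si](C)(C)C[C:1]#[CH:8]>>C[Si](C)(C)C[C:1]1=[CH:8][CH:2]=[N:5][CH2:9]1`

The two reactions drawn here belong to one class: read from left to right, each is a 1,3-dipolar cycloaddition of a nitrile ylide to an alkyne.

One change separates the two drawings: the group on C1 of the alkyne. The methoxymethyl member carries a methylene linked through oxygen to a methyl; the (trimethylsilyl)methyl member carries a methylene linked to a silicon with three methyls. That group sits directly on C1, an atom that gains a bond, so it stands on a reacting atom and not just next to one. Everything else is shared. The ylide is the same in both: C2 carries one hydrogen and a triple bond to N5, N5 has the formal plus charge, and C9 is the methylene end with the formal minus charge. The other partner in each is a terminal alkyne, with the hydrogen on C8. Two bonds form, C2-C8 and C9-C1, and no bond breaks outright as drawn. C8-C1, triple in the alkyne, drops to a double bond in the product. The carbon-nitrogen triple bond of the ylide is drawn double there as well. Each product is a five-membered ring of C1, C8, C2, N5 and C9, with the changed group on the ring carbon C1.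

For either member a barrier is the height above the separated molecules; each structure is the one optimised in the gas phase, with the solvent model added by a single-point calculation; gaps of 1.0 kcal/mol or less are left uncalled; every barrier below is an electronic energy at B3LYP-D3(BJ)/def2-SVP. The barriers in the gas phase are 5.4 kcal/mol for the methoxymethyl member and 8.2 kcal/mol for the (trimethylsilyl)methyl member, a gap of 2.8 kcal/mol with the methoxymethyl member as the lower. For the methoxymethyl member the barrier in a conductor-like polarizable continuum model of toluene is 6.3 kcal/mol, for the (trimethylsilyl)methyl member it is 9.6 kcal/mol, a gap of 3.3 kcal/mol with the methoxymethyl member as the lower. From the gas phase to the conductor-like model of toluene the methoxymethyl member's barrier moves by +0.9 kcal/mol and the (trimethylsilyl)methyl member's by +1.4 kcal/mol; taken as the (trimethylsilyl)methyl member's barrier less the methoxymethyl member's, the gap is +2.8 kcal/mol in the gas phase and +3.3 kcal/mol in the conductor-like model of toluene, a move of 0.5 kcal/mol. Over 242 counted pairs, made of 245 reactions of this class, a single barrier moves by a median of 1.0 kcal/mol, the gap of a pair by a median of 0.2 kcal/mol, signs left aside; eight of ten gaps stay within 0.5 kcal/mol; of the 167 pairs whose gap is called in the gas phase, the order in the conductor-like model of toluene is the same in 159, the reverse in none and too close to call in 8; this pair is one of those counted. When a further pair of the class is taken up, the estimate of the gap in the conductor-like model of toluene is the gap in the gas phase, to within 0.5 kcal/mol in eight cases of ten; against a gap's 0.2 kcal/mol, a barrier's own median move is 1.0 kcal/mol: twice as much or more; what is counted is what the change of medium does to a pair's gap, not the error of the continuum model. The gap of this pair moves by 0.5 kcal/mol, which lies within the 0.5 kcal/mol that covers eight cases of ten; the methoxymethyl member has the lower barrier in the gas phase and in the conductor-like model of toluene alike: the order holds.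

How often such an estimate holds was counted on some computed cases of the class; for further cases it may hold less often.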